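The problem as it is set: take the step `C=[C:4](O)[O:6][CH2:2][NH:7]C(N)=O>>[O:6]=[CH2:2].C=[C:4](O)[NH:7]C(N)=O`, in which one molecule gives two. How high is the barrier, and what are the lengths of N7-C4, C4-O6 and C2-N7 at the transition state? The convention for the answer: what follows is electronic energy at B3LYP-D3/TZVP in the gas phase wherever nothing else is named, with each barrier counted from the reactant as the data set optimised it on its own. The energies are the RGD1 data set's own, at B3LYP-D3/TZVP; the set assigned the saddle point to this reaction with a trained classifier and reports no path followed from it at a DFT level; bond orders and charges are ours, at B3LYP-D3(BJ)/def2-SVP on the data set's geometries.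

What has to be known at the outset is which atoms are involved. In the reactant `C=[C:4](O)[O:6][CH2:2][NH:7]C(N)=O`, O6 sits between C4 and the methylene carbon C2, and C2 is bonded to N7, the nitrogen that bears the urea carbonyl. C4 also carries a hydroxyl group and a terminal double bond. In the products, N7 is bonded to C4, and C2 and O6 make up formaldehyde, `[CH2:2]=[O:6]`. So N7-C4 forms, C4-O6 breaks, C2-N7 breaks, and C2-O6 rises to a double bond. The four reacting atoms C4, O6, C2 and N7 make a ring of four at the transition state.

What would one guess from that alone? A forecaster who saw only the structures reasoned that four reacting centres in so small a ring should overlap poorly. It thought that the lone pair on N7 is spread into the neighbouring carbonyl, so that N7 should be a weak nucleophile. It held that the hydroxyl group on C4 and the emerging carbonyl at O6 would help somewhat, but it still expected a costly step. For the geometry, the forecaster assumed that the attack of nitrogen is the principal event, so that the new bond to C4 should already be rather short. It expected the bond from C4 to O6 to be clearly stretched.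

How high is the climb, then? The calculation gives a barrier of 60.9 kcal/mol in electronic energy at B3LYP-D3/TZVP in the gas phase (above the reactant as the data set optimised it on its own). On that count, the blind forecast of 40.0 kcal/mol for the barrier in electronic energy at B3LYP-D3/TZVP in the gas phase (above the reactant as the data set optimised it on its own) came out 20.9 kcal/mol too low.

Does the other side of the equation repay the cost? The calculation gives a reaction energy of 10.1 kcal/mol in electronic energy at B3LYP-D3/TZVP in the gas phase (between the molecules of the two sides, each as the data set optimised it on its own). For the back reaction it gives a reverse barrier of 50.8 kcal/mol in electronic energy at B3LYP-D3/TZVP in the gas phase (above the separate products, each as the data set optimised it on its own).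

Where do the atoms stand at the saddle point? The calculated geometry has 1.90 Å for N7-C4 and 1.94 Å for C4-O6 and 1.50 Å for C2-N7 at the transition state. For the forming bond, the forecast of 1.75 Å for N7-C4 came out 0.15 Å too short, which counts as a hit. For the breaking bond to oxygen, the forecast of 1.95 Å for C4-O6 came out 0.01 Å too long, which counts as a hit.

Lengths alone do not say how much of each bond is there, so a second measure is needed: by bond order is meant the Wiberg bond order in the IAO basis, by charge the IAO charge, at B3LYP-D3(BJ)/def2-SVP on the data set's geometries. The calculation gives a bond order of 0.47 for N7-C4 at the transition state and a bond order of 0.39 for C4-O6. What of the bond that must release formaldehyde? The calculation gives a bond order of 0.91 for C2-N7, next to a bond order of 1.08 for C2-O6. As shares of the whole change, N7-C4 stands at 45% of its change in bond order, and C4-O6 stands at 61% of its change in bond order. For the third bond, C2-N7 stands at 13% of its change in bond order. On the two bonds to N7: at the transition state, C2-N7 is less advanced than N7-C4. On the two breaking bonds: at the transition state, C4-O6 is further along than C2-N7. How evenly do the bonds share the change? The calculation gives a synchronicity of 0.67 at the transition state.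

Answer: a barrier of 60.9 kcal/mol in electronic energy at B3LYP-D3/TZVP in the gas phase (above the reactant as the data set optimised it on its own); N7-C4 at 1.90 Å and C4-O6 at 1.94 Å and C2-N7 at 1.50 Å at the transition state.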